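`N#C[C:7]1=[C:10](c2ccc([N+](=O)[O-])cc2)[O:8][C:3](=[O:1])[C:2]1=[O:4]>>N#C[C:7]([C:10](c1ccc([N+](=O)[O-])cc1)=[O:8])=[C:2]=[O:4].[C-:3]#[O+:1]`

`N#C[C:7]1=[C:10](c2ccc(Br)cc2)[O:8][C:3](=[O:1])[C:2]1=[O:4]>>N#C[C:7]([C:10](c1ccc(Br)cc1)=[O:8])=[C:2]=[O:4].[C-:3]#[O+:1]`

Each of the two reactions drawn here, read from left to right, is a loss of carbon monoxide from a furan-2,3-dione to an alpha-oxoketene.

The single change between the two structures is the group on C10: the 4-nitrophenyl member carries a 4-nitrophenyl group there, and the 4-bromophenyl member a 4-bromophenyl group. The phenyl ring is common to both; its carbon opposite the point of attachment bears a nitro group in the 4-nitrophenyl member and a bromine atom in the 4-bromophenyl member. Each reactant contains a five-membered ring of C2, C3, O8, C10 and C7. C2 bears the carbonyl oxygen O4, C3 bears the carbonyl oxygen O1, and C7 carries a cyano group and is double-bonded to C10. In both members the same two bonds break, O8-C3 and C3-C2, and no new bond forms. The ring opens and C3 leaves with O1 as carbon monoxide, with C3-O1 rising to a triple bond. In the remaining chain, O8-C10 rises to a double bond, C2-C7 rises to a double bond, and C7-C10 drops to a single bond. The second product of each member is an alpha-oxoketene: C7 holds the cyano group and the ketene carbon C2 with O4, and C10 holds O8 and the aryl group. C10 belongs to neither breaking bond, but it lies next to O8, one end of O8-C3. The varied group therefore stands on an atom adjacent to a breaking bond, and the nitro group or bromine atom stands further off, across the phenyl ring.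

Electronic energy and the level B3LYP-D3(BJ)/def2-SVP hold for every barrier here; two barriers that lie 1.0 kcal/mol or less apart count as too close to call; for either member a barrier is the height above the reactant at its lowest located minimum; the geometries come from the gas phase for both media.

The 4-nitrophenyl member's barrier stands at 31.1 kcal/mol and the 4-bromophenyl member's at 32.6 kcal/mol in the gas phase: the 4-nitrophenyl member has the lower one, by 1.5 kcal/mol.

In a conductor-like polarizable continuum model of acetonitrile one finds a barrier of 33.6 kcal/mol for the 4-nitrophenyl member and of 35.3 kcal/mol for the 4-bromophenyl member; the 4-nitrophenyl member's is the lower by 1.7 kcal/mol.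

The 4-nitrophenyl member's barrier moves by +2.5 kcal/mol from the gas phase to the conductor-like model of acetonitrile, the 4-bromophenyl member's by +2.7 kcal/mol: the gap (the 4-bromophenyl member's barrier less the 4-nitrophenyl member's) goes from +1.5 kcal/mol to +1.7 kcal/mol and so moves by 0.2 kcal/mol.

Taking the counted pairs of the class together, 345 pairs of 238 reactions, the same change of medium moves a barrier by 3.0 kcal/mol in the median and a pair's gap by 0.4 kcal/mol, sizes without sign; eight of ten gaps move by 0.9 kcal/mol or less; among the 196 pairs with a called gap in the gas phase the order is the same in the conductor-like model of acetonitrile for 183, the other way round for none and too close to call for 13; the count holds this pair too.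

Should a further pair of this class come up, take the gap in the gas phase as the estimate of the gap in the conductor-like model of acetonitrile, usually to within 0.9 kcal/mol; the barriers themselves move at least twice as far: 3.0 kcal/mol in the median against 0.4 kcal/mol; these numbers are on the change of medium alone, not on how true the continuum model is.

Worked on this pair: a move of 0.2 kcal/mol, within the 0.9 kcal/mol that eight of ten keep; the order of the two holds, with the 4-nitrophenyl member the lower in the gas phase as in the conductor-like model of acetonitrile.

How often such an estimate holds was counted on some computed cases of the class; for further cases it may hold less often.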